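Take the step as drawn, with labels on the reacting atoms: `C[Si](C)(C)Oc1cc[c:6](-[c:5]2[n:7][o:8][c:9](=O)[o:2]2)cc1>>C[Si](C)(C)Oc1cc[c:6]([N:7]=[C:5]=[O:2])cc1.O=[C:9]=[O:8]`. The step drawn here, read from left to right, is a loss of carbon dioxide from a dioxazolone to an isocyanate (the Lossen type).

What sits at the reacting atoms? The left side is a single molecule: a five-membered ring of two carbons, two oxygens and one nitrogen, joined to a benzene ring. C5 is the ring carbon that holds the benzene ring, through the bond to the aryl carbon C6. A trimethylsilyloxy group stands para to C6. N7 is bonded to O8 inside the five-membered ring. C9 is bonded to O2 inside that ring, and it carries a further oxygen outside the ring.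

And the right side? You find two molecules there: para-trimethylsilyloxyphenyl isocyanate and carbon dioxide.

Which bond is new? C6-N7 forms, which puts the aryl carbon on the nitrogen. Which bonds are gone? C6-C5 breaks, N7-O8 breaks and C9-O2 breaks.

What do you make of the atoms that remain? C5-N7 stays a double bond, and C5-O2 rises to a double bond, which gives the isocyanate its chain of N7, C5 and O2. O8-C9 rises to a double bond as well. Where does the outer oxygen on C9 end up? It is the second oxygen of the carbon dioxide, with O8 on the other side of C9.

Everything here is at B3LYP-D3(BJ)/def2-SVP in the gas phase, the geometries and harmonic frequencies too; for both reaction energies the reactant side's energy is taken off the product side's: a difference between the separate, relaxed molecules of the two sides; the class is one in which one molecule becomes two. For this step the calculation gives a reaction energy of -38.8 kcal/mol in electronic energy and of -41.5 kcal/mol with zero-point energy: its correction is -2.7 kcal/mol. The correction is a change in zero-point energy, the energy that every vibration keeps even at absolute zero: where one molecule splits, some of its vibrations turn into translation and rotation of the two parts, which takes from the product side's zero-point energy. Across all classes, over 8,144 computed steps in which one molecule becomes two (none larger than 24 non-hydrogen atoms), the median of the corrections is -3.8 kcal/mol and four in five fall between -5.0 kcal/mol and -2.4 kcal/mol; a step of an unknown class can go by this: take 3.8 kcal/mol off its electronic reaction energy, give or take 1.4 kcal/mol. Among 256 counted steps of this class the median correction is -2.6 kcal/mol; -2.8 kcal/mol to -2.5 kcal/mol holds four in five; this step's own correction lies inside that range. On a further step of the class the estimate of the reaction energy with zero-point energy is its electronic reaction energy less 2.6 kcal/mol, give or take 0.2 kcal/mol (how far that range reaches from its median); neither margin says how accurate a reaction energy is at this level: each measures the spread of the correction. Worked on this step, the rule by the count of molecules gives -42.6 kcal/mol; computed: -41.5 kcal/mol; 1.1 kcal/mol apart, inside the count's margin of 1.4 kcal/mol. The class's rule yields -38.8 kcal/mol less 2.6 kcal/mol, that is -41.4 kcal/mol, and leaves 0.1 kcal/mol to the computed -41.5 kcal/mol: inside the class's margin of 0.2 kcal/mol; here the class's rule comes nearer.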